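The vinyl member: `C=C[N:1]=[N+:3]=[N-:9].NC(=O)[CH:7]=[CH2:4]>>C=C[N:1]1[N:3]=[N:9][C@H:7](C(N)=O)[CH2:4]1`

The methyl member: `C[N:1]=[N+:3]=[N-:9].NC(=O)[CH:7]=[CH2:4]>>C[N:1]1[N:3]=[N:9][C@H:7](C(N)=O)[CH2:4]1`

The pair shown is made of two reactions of a single class: from left to right as drawn, a 1,3-dipolar cycloaddition of an azide to an alkene each time.

The same alkene stands on the left-hand side of the vinyl member and of the methyl member: a carbon-carbon double bond C4-C7 with an amide group on C7 and two hydrogens on C4. Beside it, in each case, stands an azide, a chain of three nitrogens N1, N3 and N9, drawn with a positive formal charge on N3 and a negative one on N9. The right-hand side of each member is one molecule, built on a five-membered ring of N1, N3, N9, C7 and C4. Two bonds form in both members: N1-C4 and N9-C7. C4-C7 drops to a single bond, and N1-N3 drops to a single bond; the formal charges on N3 and N9 are gone. The one group that is changed stands on N1: a vinyl group in the vinyl member, a methyl group in the methyl member. On the left-hand side it is bonded to the end nitrogen of the azide; on the right-hand side, to the ring nitrogen that carries the new bond N1-C4. On both sides, then, the group sits directly on an atom whose bonds change. The vinyl group also brings a carbon-carbon double bond of its own, next to N1.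

A reaction energy is, for both members, the difference between the separate, relaxed molecules of the two sides, left-hand side subtracted from right-hand side; the four numbers rest on the structures optimised at B3LYP-D3(BJ)/def2-SVP; the reaction energies compared are electronic ones, for the gas phase; which member has the lower, that is the more negative, reaction energy is said only for differences above 1.0 kcal/mol.

At B3LYP/def2-SVP the vinyl member shows a reaction energy of -28.0 kcal/mol, the methyl member one of -26.3 kcal/mol; the difference comes to 1.7 kcal/mol, and the lower value belongs to the vinyl member.

For the reaction energy at B3LYP-D3(BJ)/def2-SVP the calculation returns -33.7 kcal/mol for the vinyl member and -31.9 kcal/mol for the methyl member: the vinyl member is lower in reaction energy by 1.8 kcal/mol.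

The methyl member's reaction energy less the vinyl member's equals the energy of an exchange on paper, in which the methyl member's reaction runs forwards and the vinyl member's backwards.

Putting B3LYP-D3(BJ)/def2-SVP in place of B3LYP/def2-SVP shifts the vinyl member's reaction energy by -5.7 kcal/mol and the methyl member's by -5.6 kcal/mol; the difference reads +1.7 kcal/mol at B3LYP/def2-SVP and +1.8 kcal/mol at B3LYP-D3(BJ)/def2-SVP and so changes by 0.1 kcal/mol.

The count for this class covers 490 pairs built from 505 reactions: 0.7 kcal/mol is the median size of a difference's change, 7.2 kcal/mol that of a reaction energy's shift; in eight pairs out of ten the change is 1.2 kcal/mol or less; for the 353 pairs that can be ranked at B3LYP/def2-SVP, the ranking at B3LYP-D3(BJ)/def2-SVP is the same in 310, reversed in none and too close to call in 43; this pair is part of that count.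

For one more pair from the class, the difference at B3LYP-D3(BJ)/def2-SVP can be put equal to the one at B3LYP/def2-SVP, a rule that is off by 1.2 kcal/mol or less eight times out of ten; of the 353 ranked pairs the ranking survives in 310; the 0.7 kcal/mol of a difference compares with 7.2 kcal/mol for a reaction energy on its own: at least double; the accuracy of either level is not what these counts test.

Held against that rule, this pair's difference changes by 0.1 kcal/mol, within the rule's 1.2 kcal/mol; the vinyl member stays the lower member, at B3LYP/def2-SVP and at B3LYP-D3(BJ)/def2-SVP.

How often such an estimate holds was counted on some computed cases of the class; for further cases it may hold less often.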